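`CC(C)/[CH:5]=[S+:4]/[O-:2].C1CC([CH:7]=[CH2:9])C1>>CC(C)[C@@H:5]1[S:4][O:2][C@H:7](C2CCC2)[CH2:9]1`

`CC(C)/[CH:5]=[S+:4]/[O-:2].Fc1c(F)c(F)c([CH:7]=[CH2:9])c(F)c1F>>CC(C)[C@H:5]1[S:4][O:2][C@@H:7](c2c(F)c(F)c(F)c(F)c2F)[CH2:9]1`

One class holds both reactions shown: taken from left to right as drawn, either one is a 1,3-dipolar cycloaddition of a sulfine (a thiocarbonyl oxide) to an alkene.

The single change between the two reactions is the group on C7. The cyclobutyl member carries a cyclobutyl group there, a saturated four-membered carbon ring joined to C7 through one of its carbons. The pentafluorophenyl member carries a pentafluorophenyl group, a six-membered carbon ring in which five carbons bear fluorine and the sixth is bonded to C7. Two molecules stand on the left-hand side of each reaction. One, common to both members, is the sulfine: C5 bears an isopropyl group and is double-bonded to S4, and S4, with a formal positive charge, is bonded to O2, with a formal negative charge. The other is the alkene, with a double bond between C7 and the terminal methylene carbon C9. One molecule stands on the right-hand side of each reaction: a saturated five-membered ring running through C5, S4, O2, C7 and C9 and closing back to C5. Two new bonds are present there: C5-C9 forms and O2-C7 forms. C5-S4 drops to a single bond, and C9-C7 drops to a single bond. The formal charges on S4 and O2 are gone. On both sides the changed group sits on C7, an atom whose bonds change: an alkene carbon on the left, and on the right the ring carbon bonded to O2 and C9.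

The structures of reactants and products were optimised once, at B3LYP-D3(BJ)/def2-SVP, and both levels use them; lower means further towards the negative; at 1.0 kcal/mol or less apart, two reaction energies are too close to call; both reaction energies are defined alike: the difference between the separate, relaxed molecules of the two sides, with the left-hand side subtracted; the reaction energies compared are electronic ones, for the gas phase.

Taken at M06-2X/def2-TZVP, the reaction energy is -39.6 kcal/mol in the cyclobutyl member's case and -34.6 kcal/mol in the pentafluorophenyl member's: a difference of 5.0 kcal/mol, and the cyclobutyl member lies lower.

The cyclobutyl member has a reaction energy of -39.0 kcal/mol at ωB97M-V/def2-TZVP, the pentafluorophenyl member one of -34.9 kcal/mol: a difference of 4.1 kcal/mol, and the cyclobutyl member lies lower.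

On paper, the pentafluorophenyl member's reaction forwards and the cyclobutyl member's backwards add up to an exchange, whose energy is the pentafluorophenyl member's reaction energy less the cyclobutyl member's.

From M06-2X/def2-TZVP to ωB97M-V/def2-TZVP, +0.6 kcal/mol is the shift of the cyclobutyl member's reaction energy and -0.3 kcal/mol that of the pentafluorophenyl member's; that takes the difference from +5.0 kcal/mol to +4.1 kcal/mol: a change of 0.9 kcal/mol.

From 376 reactions of this class 480 pairs were formed and counted: a pair's difference changes by a median of 0.3 kcal/mol, against 0.6 kcal/mol for a reaction energy alone, both as sizes; in eight pairs out of ten the change is 0.7 kcal/mol or less; for the 354 pairs that can be ranked at M06-2X/def2-TZVP, the ranking at ωB97M-V/def2-TZVP is the same in 334, reversed in none and too close to call in 20; this pair is part of that count.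

If a further pair from the class is to be judged, carry the difference at M06-2X/def2-TZVP over unchanged; eight times out of ten the difference at ωB97M-V/def2-TZVP lies within 0.7 kcal/mol of that; the ranking is kept in 334 of 354 ranked pairs; one reaction energy alone shifts by 0.6 kcal/mol in the median, at least double the 0.3 kcal/mol of a difference; agreement between the two settings is counted; the accuracy of either level is a separate matter.

The rule, applied to this pair, misses by 0.9 kcal/mol, outside the 0.7 kcal/mol allowed; at M06-2X/def2-TZVP as at ωB97M-V/def2-TZVP, the lower reaction energy belongs to the cyclobutyl member.

How often such an estimate holds was counted on some computed cases of the class; for further cases it may hold less often.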